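`CC(=O)c1ccc([S@:2](=O)[O:9][CH2:1][C:3](C)=[CH2:8])cc1`

C8-S2 has to be made and C1-O9 has to be broken in the reaction `CC(=O)c1ccc([S@:2](=O)[O:9][CH2:1][C:3](C)=[CH2:8])cc1>>CC(=O)c1ccc([S:2](=O)([CH2:8][C:3](C)=[CH2:1])=[O:9])cc1`. The step drawn here, read from left to right, is a [2,3] rearrangement of an allyl sulfinate to an allyl sulfone.

What sits at sulfur in the reactant? S2 is bonded to a benzene ring, to an unlabelled oxygen drawn with a double bond, and to O9 drawn with a single bond. The benzene ring carries an acetyl group para to S2. The stereo mark on S2 gives the reactant one defined configuration at sulfur.

What lies on the other side of O9? O9 links S2 to the methylene carbon C1. C1 is bonded to C3, which bears a methyl group and is joined by a double bond to C8, a terminal methylene carbon.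

Which atoms make up the ring at the saddle point? S2, O9, C1, C3 and C8 are the reacting atoms, and at the saddle point they form a ring of five atoms.

What is new in the product? S2 now bears C8 through the new bond, and O9-S2 rises to a double bond. Sulfur therefore carries two oxygens drawn with double bonds, and the product is drawn with no stereo mark on S2. C8-C3 drops to a single bond and C3-C1 rises to a double bond. C1 is now the terminal methylene carbon, and C8 is the methylene carbon on sulfur.

The geometries come from B3LYP-D3(BJ)/def2-SVP; the barriers, electronic energies in the gas phase, count from the reactant at its lowest located minimum. At M06-2X/def2-TZVP this step's barrier is 38.9 kcal/mol, at ωB97M-V/def2-TZVP 37.7 kcal/mol: a move by -1.2 kcal/mol. In its class 98 steps are computed alike, median move -1.5 kcal/mol; between -1.9 kcal/mol and -1.1 kcal/mol fall eight of ten moves: this step lies inside that span. To estimate the barrier at ωB97M-V/def2-TZVP of a next step computed alike, take its barrier at M06-2X/def2-TZVP, add the median of the class and keep 0.4 kcal/mol as allowance; eight of ten or more of the counted steps lay inside. This step's own barriers, 38.9 kcal/mol at M06-2X/def2-TZVP and 37.7 kcal/mol at ωB97M-V/def2-TZVP, differ by 1.2 kcal/mol; the sum with the median, 37.4 kcal/mol, is 0.3 kcal/mol off, within the allowance. None of the 98 steps counted is this step.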